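`COc1cc[n:6]cc1.C1CC1[C:2](=[O:9])[O:8][OH:5]`

Which bonds differ between the two sides of this step, and how far is its reaction energy corrected? As drawn, the reacting atoms are a ring nitrogen, N6, and the end oxygen of a peroxy acid group, O5, which carries H5: `COc1cc[n:6]cc1.C1CC1[C:2](=[O:9])[O:8][OH:5]>>COc1cc[n+:6]([O-:5])cc1.C1CC1[C:2]([OH:9])=[O:8]`. As drawn, from left to right, this step is an oxidation of a pyridine at nitrogen to its N-oxide by a peracid. On the left, `COc1cc[n:6]cc1` is a pyridine with a methoxy group on the ring carbon across from N6, and N6 bears neither a hydrogen nor a formal charge. Its partner, `[O:9]=[C:2]([O:8][OH:5])C1CC1`, is the peracid of cyclopropanecarboxylic acid: a cyclopropyl group stands on the carbonyl carbon C2, the carbonyl oxygen is O9, and O8 is the peroxide oxygen bonded to O5. On the right, `COc1cc[n+:6]([O-:5])cc1` is the N-oxide of that pyridine, with a positive formal charge on N6 and a negative one on O5. The second product, `[O:8]=[C:2]([OH:9])C1CC1`, is cyclopropanecarboxylic acid, in which O9 carries the former H5 as a hydroxyl group and O8 is the carbonyl oxygen. Two bonds are new on the product side: N6-O5, which joins the ring nitrogen to the peroxide oxygen, and H5-O9, which puts the hydrogen on the former carbonyl oxygen. Two bonds are gone: O5-H5 and O5-O8. At the acid carbon, C2-O9 drops to a single bond and O8-C2 rises to a double bond. A single level serves throughout, B3LYP-D3(BJ)/def2-SVP in the gas phase, for geometries and harmonic frequencies too; for both reaction energies the reactant side's energy is taken off the product side's: a difference between the separate, relaxed molecules of the two sides; throughout this class two molecules become two others. A correction of +0.6 kcal/mol leads from this step's reaction energy of -22.9 kcal/mol in electronic energy to -22.3 kcal/mol with zero-point energy. The correction is a change in zero-point energy, the energy that every vibration keeps even at absolute zero: the product side's zero-point energy less the reactant side's. Over 2,488 computed steps of every class in which two molecules become two others (up to 24 non-hydrogen atoms), the corrections have their median at +1.2 kcal/mol; -0.2 kcal/mol to +1.8 kcal/mol holds four in five; for a step whose class is not counted, that gives the rule by the count of molecules: the electronic reaction energy as it stands, margin 1.8 kcal/mol. A step run backwards has the opposite correction, though, so that estimate holds only for steps like those counted. Within the class, over 58 counted steps, the correction has its median at +0.6 kcal/mol; +0.5 kcal/mol to +0.7 kcal/mol holds four of five; this step lies inside that range. Knowing the class sharpens the estimate: add 0.6 kcal/mol to the electronic reaction energy of a further step to reach the one with zero-point energy, margin 0.1 kcal/mol (how far that range reaches from its median: at least four in five of the counted steps stay within that margin); a margin here is on the correction alone, not on the reaction energy's own accuracy. This step by the count of molecules: -22.9 kcal/mol unchanged, against -22.3 kcal/mol from the calculation, a gap of 0.6 kcal/mol, inside the count's margin of 1.8 kcal/mol. The class's rule on this step: -22.9 kcal/mol plus 0.6 kcal/mol gives -22.3 kcal/mol, which is the computed value to the tenth; the nearer estimate is the class's.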